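In `C/[N:8]=[N+:3](\C)[N-:2]c1ccc(Br)cc1.Cl[C:6]#[CH:1]>>C[N:8]1[N:3](C)[N:2](c2ccc(Br)cc2)[CH:1]=[C:6]1Cl` the bonds to make are N8-C6 and N2-C1, both new, and no bond breaks outright. The other three bonds involved are N8-N3, C6-C1 and N3-N2, and all three remain bonds in the product. N8-N3 drops to a single bond. C6-C1 is drawn triple on the left and double on the right. N3-N2 is drawn single on both sides, so the drawing says nothing of a change there.

Now the molecules. The one on the left, `C/[N:8]=[N+:3](\C)[N-:2]c1ccc(Br)cc1`, is an open chain of three nitrogens, N8, N3 and N2, with a formal plus on the middle atom N3 and a formal minus on N2. N8 carries a methyl group, N3 carries a second methyl group, and N2 carries a phenyl ring with bromine para to the nitrogen. The one on the right, `[CH:1]#[C:6]Cl`, has just two carbons: C6 bears chlorine and C1 bears hydrogen.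

The step drawn here, read from left to right, is a 1,3-dipolar cycloaddition of an azimine to an alkyne.

Bookkeeping for my own use: the two ends of the nitrogen chain, N8 and N2, take up the two alkyne carbons. N8 goes to the chlorine-bearing C6, and N2 goes to the hydrogen-bearing C1. Nothing leaves, so every atom of both molecules ends up in `C[N:8]1[C:6](Cl)=[CH:1][N:2](c2ccc(Br)cc2)[N:3]1C`. That product is a closed ring of three nitrogens in a row and two carbons, drawn with no formal charges. Each ring nitrogen has three single bonds: N8 to its methyl group, N3 and C6; N3 to its methyl group, N8 and N2; N2 to the aryl ring, N3 and C1. In the ring, the chlorine on C6 stands next to the methyl-bearing N8, and the hydrogen on C1 stands next to the aryl-bearing N2. The bromine stays on the aryl ring, away from the reacting atoms and unchanged on both sides of the arrow. At the saddle point the reacting atoms N8, N3, N2, C1 and C6 form a ring of five atoms.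

A bond's progress is the share made of its change in Wiberg bond order from end to end of the path; the energies, electronic, in the gas phase, at B3LYP-D3(BJ)/def2-SVP, count from the complex of the two partners. 13.5 kcal/mol up to the saddle point, -59.0 kcal/mol from end to end of the path. The saddle point in numbers: N8-C6 2.19 Å (bond order 0.30) and N2-C1 2.19 Å (bond order 0.30). At the saddle point the two forming bonds have come 28% of their way on the mean; its class, 158 steps computed alike, has a median of 30%, with eight of ten from 28% to 32%: this step lies at the lower edge of that span, within a point of its end. Up to a reaction energy of -51.5 kcal/mol, their median, these steps make up the more downhill half, with saddle points at a median of 29%; the other half at 30%: within a point of each other: in this class the two halves do not part; this step is of the more downhill half. Beside two other classes computed alike, from the most downhill on, each with its median reaction energy and the median of how far the bonds have come at its saddle points: this step's own class, 158 steps: -51.5 kcal/mol, 30%; 2,117 steps of the kind a Claisen-type [3,3]-sigmatropic rearrangement of an allyl vinyl or allyl aryl ether, sulfide or amine: -16.3 kcal/mol, 44%; 46 steps of the kind a 1,3-shift of a silyl group from nitrogen to oxygen: +9.2 kcal/mol, 51%. A next step of this step's class has 2 points to allow for around the class's median: eight of ten or more of its steps keep within that.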